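`[N-:5]=[N+:7]=[O:4].c1ccc(CC[C:2]#[CH:3])cc1>>c1ccc(CC[c:2]2[n:5][n:7][o:4][cH:3]2)cc1`

`[N-:5]=[N+:7]=[O:4].COc1cccc(C[C:2]#[CH:3])c1>>COc1cccc(C[c:2]2[n:5][n:7][o:4][cH:3]2)c1`

One class holds both reactions shown: taken from left to right as drawn, either one is a 1,3-dipolar cycloaddition of nitrous oxide to an alkyne.

Both reactions have nitrous oxide on the left-hand side, as the chain N5-N7-O4 with a formal negative charge on N5 and a formal positive charge on N7. Beside it stands a terminal alkyne whose triple bond joins C2 to C3, with hydrogen on C3. Each right-hand side is one molecule, whose ring of five atoms runs C2, N5, N7, O4, C3 and back to C2; the formal charges are absent from it. That ring holds two bonds absent from the left-hand side: O4-C3 forms and N5-C2 forms. No atom pair bonded on the left-hand side is parted on the right-hand side, and no bond is gone; C3-C2, O4-N7 and N7-N5 stand there as bonds of the ring. Outside the ring, C2 carries a methylene carbon on both sides of both reactions. The changed group stands on that methylene carbon: a benzyl group in the benzyl member, and a 3-methoxyphenyl group in the 3-methoxyphenyl member, with its methoxy group meta to the ring carbon bonded to the methylene. On each side of its reaction, the group is one carbon away from C2, an atom whose bonds change.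

The four reaction energies are computed at B3LYP-D3(BJ)/def2-SVP for the gas phase; right-hand side less left-hand side, taken between the separate, relaxed molecules of the two sides: that is either member's reaction energy; reactants and products keep the structures optimised at B3LYP-D3(BJ)/def2-SVP, where their harmonic frequencies are computed as well; reaction energies are ranked with their signs, the more negative being the lower, and not ranked at 1.0 kcal/mol or less apart; in the free energies the temperature is 298.15 K and each molecule is an ideal gas at 1 atm; where two molecules become one, the free motion of two is traded for vibration in one, and the entropy so lost puts the reaction energy in free energy above the electronic one.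

In electronic energy the benzyl member shows a reaction energy of -46.0 kcal/mol, the 3-methoxyphenyl member one of -45.4 kcal/mol; neither is named as the lower, since 0.6 kcal/mol is too close to call.

Taken in free energy, the reaction energy is -31.3 kcal/mol in the benzyl member's case and -30.0 kcal/mol in the 3-methoxyphenyl member's; the difference comes to 1.3 kcal/mol, and the lower value belongs to the benzyl member.

On paper, the 3-methoxyphenyl member's reaction forwards and the benzyl member's backwards add up to an exchange, whose energy is the 3-methoxyphenyl member's reaction energy less the benzyl member's.

The shifts from electronic energy to free energy are +14.7 kcal/mol (the benzyl member) and +15.4 kcal/mol (the 3-methoxyphenyl member); the difference reads +0.6 kcal/mol in electronic energy and +1.3 kcal/mol in free energy and so changes by 0.7 kcal/mol.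

For 30 counted pairs from 31 reactions of the class, signs aside, the median is 14.7 kcal/mol for a reaction energy's shift and 0.3 kcal/mol for a difference's change, and 0.6 kcal/mol bounds the change in eight pairs out of ten; ranking is possible in electronic energy for 13 pairs: in free energy the ranking comes out the same in 12, opposite in none, too close to call in 1; this pair was itself counted for the class.

Looking ahead to the next pair of this class, carry the difference in electronic energy over unchanged; eight times out of ten the difference in free energy lies within 0.6 kcal/mol of that; of the 13 ranked pairs the ranking survives in 12; single reaction energies are shifted at least twice as much, 14.7 kcal/mol against 0.3 kcal/mol in the median; the counts compare one setting with the other and give no verdict on the harmonic treatment.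

This pair: a change of 0.7 kcal/mol in the difference, outside the 0.6 kcal/mol that covers eight pairs in ten; no ranking can be given in electronic energy; in free energy the benzyl member is the lower.

How often such an estimate holds was counted on some computed cases of the class; for further cases it may hold less often.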